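In `[H]/[N:1]=[CH:8]\N.C[NH:4][CH2:7]C>>C/[N:4]=[CH:7]/C.N[CH2:8][NH2:1]`, C8-H7 forms, N1-H4 forms, H7-C7 breaks and H4-N4 breaks. A carbon-hydrogen bond forms, a hydrogen-nitrogen bond forms, a carbon-hydrogen bond breaks, a hydrogen-nitrogen bond breaks, a carbon-nitrogen single bond becomes a double bond and a carbon-nitrogen double bond becomes a single bond: this pattern the step shares with the other members of its class, steps that start from two molecules, all from a public data set, all recomputed alike. For the class it counts which bonds change and which of them share an atom, nothing else in the molecules; no member has more than 9 non-hydrogen atoms. One molecule is formamidine: C8 carries one hydrogen and an amino group, and N1, double-bonded to C8, carries one hydrogen, drawn on the same side as that amino group. The other molecule is ethyl methyl amine, a secondary amine. Its N4 bears a methyl group, H4 and C7. C7 is the methylene carbon of the ethyl group, with a methyl group, H7 and one further hydrogen. The amine gives up both hydrogens and formamidine takes up both. At the saddle point N1, H4, N4, C7, H7 and C8 form a ring of six atoms. C7-N4 rises to a double bond and C8-N1 drops to a single bond. The new imine has a methyl group on N4, and a methyl group and one hydrogen on C7, with the two methyl groups drawn on opposite sides of the double bond. The other product is methanediamine, where C8 now bears two hydrogens and two amino groups, one of them built on N1. On geometries from B3LYP-D3(BJ)/def2-SVP throughout: electronic energies in the gas phase, with barriers from the separated molecules. This step's barrier is 42.4 kcal/mol at B3LYP/def2-SVP and 36.5 kcal/mol at B3LYP-D3(BJ)/def2-SVP: it moves by -5.9 kcal/mol. Of its class 33 steps are computed alike: for them that move has a median of -5.6 kcal/mol, and eight of ten lie between -6.7 kcal/mol and -4.8 kcal/mol: this step lies inside that span. Take the barrier at B3LYP/def2-SVP of a next step computed alike and add the median of its class; the barrier at B3LYP-D3(BJ)/def2-SVP should lie within 1.1 kcal/mol of that: it held in eight of ten or more of these steps. This step's own barriers, 42.4 kcal/mol at B3LYP/def2-SVP and 36.5 kcal/mol at B3LYP-D3(BJ)/def2-SVP, differ by 5.9 kcal/mol; with the median added the sum reads 36.8 kcal/mol and misses by 0.3 kcal/mol: within the allowance. This step belongs to the 33 steps counted.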